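`CC(C)/[CH:2]=[S+:6]/[O-:7].C/[CH:3]=[CH:4]/OC(F)(F)F>>CC(C)[C@H:2]1[S:6][O:7][C@@H:4](OC(F)(F)F)[C@@H:3]1C`

`CC(C)/[CH:2]=[S+:6]/[O-:7].C/[CH:3]=[CH:4]/C>>CC(C)[C@@H:2]1[S:6][O:7][C@H:4](C)[C@H:3]1C`

As drawn, from left to right, either reaction is a 1,3-dipolar cycloaddition of a sulfine (a thiocarbonyl oxide) to an alkene.

The same dipole serves the trifluoromethoxy member and the methyl member: an isopropyl group stands on C2, C2 is double-bonded to S6, and S6, with a formal positive charge, carries O7, with a formal negative charge. The alkene carbon C3 carries a methyl group in both members. The bond changes are shared as well. C2-C3 forms at one end of the dipole and O7-C4 forms at the other, so two new bonds join the dipole to the alkene, and no bond between two atoms breaks. C2-S6 drops to a single bond, C3-C4 drops to a single bond, and the formal charges on S6 and O7 are gone in the product.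

The one group that differs stands on C4: the trifluoromethoxy member has a trifluoromethoxy group there, bound through its oxygen, and the methyl member has a methyl group. C4 is itself a reacting atom, the one that takes on the bond to O7, and C3 lies next to it. Each product is a saturated five-membered ring running C2, S6, O7, C4, C3 and back to C2, with one sulfur, one oxygen and three carbons. The ring bears the isopropyl group on C2, a methyl group on C3 and the varied group on C4.

All barriers here are electronic energies in the gas phase; a gap is called only where it is larger than 1.0 kcal/mol; one set of geometries, from B3LYP-D3(BJ)/def2-SVP, serves both levels; the two barriers have the same kind of zero: the separated molecules.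

The trifluoromethoxy member comes to a barrier of 7.6 kcal/mol at B3LYP-D3(BJ)/def2-SVP, the methyl member to one of 8.7 kcal/mol: the two lie 1.1 kcal/mol apart, and the trifluoromethoxy member has the lower barrier.

At B3LYP-D3(BJ)/def2-TZVP one finds a barrier of 17.4 kcal/mol for the trifluoromethoxy member and of 17.0 kcal/mol for the methyl member: 0.4 kcal/mol apart, and so too close to call.

Set against B3LYP-D3(BJ)/def2-SVP, B3LYP-D3(BJ)/def2-TZVP moves the trifluoromethoxy member's barrier by +9.8 kcal/mol and the methyl member's by +8.3 kcal/mol: the gap (the methyl member's barrier less the trifluoromethoxy member's) goes from +1.1 kcal/mol to -0.4 kcal/mol and so moves by 1.5 kcal/mol.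

Over 436 counted pairs, made of 356 reactions of this class, barriers move by 9.1 kcal/mol in the median, gaps by 0.9 kcal/mol, each taken without its sign; in eight of ten pairs the gap moves by 1.5 kcal/mol at most; counted over the 297 pairs whose gap is called at B3LYP-D3(BJ)/def2-SVP: the same order at B3LYP-D3(BJ)/def2-TZVP in 243, the other order in none, too close to call in 54; this pair is among those counted.

Where a further pair of the class comes in, what the gap is at B3LYP-D3(BJ)/def2-SVP serves as the estimate at B3LYP-D3(BJ)/def2-TZVP, and eight of ten stay within 1.5 kcal/mol of that; the barriers themselves move at least twice as far: 9.1 kcal/mol in the median against 0.9 kcal/mol; these numbers are on the change of level alone, not on how true either level is.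

Worked on this pair: a move of 1.5 kcal/mol, within the allowance of 1.5 kcal/mol; and the order that is called at B3LYP-D3(BJ)/def2-SVP cannot be called at B3LYP-D3(BJ)/def2-TZVP.

How often such an estimate holds was counted on some computed cases of the class; for further cases it may hold less often.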